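From `O=[c:9]1[o:2][n:4][c:8]([CH2:5]CC2CCC2)[o:7]1>>O=[C:9]=[O:2].C1CC(C[CH2:5][N:4]=[C:8]=[O:7])C1` the bonds to be made and broken can be read by their labels: C5-N4 forms, and C5-C8, N4-O2 and C9-O7 break. As drawn, from left to right, this step is a loss of carbon dioxide from a dioxazolone to an isocyanate (the Lossen type). The reactant `O=[c:9]1[o:2][n:4][c:8]([CH2:5]CC2CCC2)[o:7]1` contains a five-membered ring, which runs through C9, O2, N4, C8 and O7 in that order, with O7 closing back onto C9. C9 lies between the two ring oxygens, O2 and O7, and also carries an exocyclic carbonyl oxygen. N4 is bonded to O2 and to C8 and carries no substituent. C8 lies between N4 and O7 and bears the side chain through C5, a methylene carbon linked by a second methylene group to a cyclobutane ring. That second methylene group and the four-membered ring stand outside the bonds that change, and they are the same on both sides of the arrow. C5 keeps its two hydrogens. Every atom in the drawn species is neutral, with no formal charge on either side. Breaking N4-O2 and C9-O7 cuts the five-membered ring into two fragments: C9 with O2 and the exocyclic oxygen, and N4 with C8 and O7. C5-C8 is lost as well, which takes the side chain off C8, and the new bond C5-N4 ties it to nitrogen. Two molecules stand on the right. In `O=[C:9]=[O:2]`, O2-C9 rises to a double bond, and C9 now bears two doubly bonded oxygens. In `[O:7]=[C:8]=[N:4][CH2:5]CC1CCC1`, C8-O7 rises to a double bond, C8 now bears nitrogen and oxygen alone, and N4 bears the side chain through C5. Geometries from B3LYP-D3(BJ)/def2-SVP; on them electronic energies in the gas phase, barriers from the reactant at its lowest located minimum. 38.5 kcal/mol at B3LYP/def2-SVP, 39.8 kcal/mol at B3LYP-D3(BJ)/def2-SVP: this step's barrier moves by +1.3 kcal/mol between the two. In its class, 132 steps computed alike, the same change comes to -0.3 kcal/mol in the median and to between -0.5 kcal/mol and -0.1 kcal/mol in eight of ten: this step lies over the upper end of that span. In eight of ten or more of these steps the class's median, added to the barrier at B3LYP/def2-SVP, gave the barrier at B3LYP-D3(BJ)/def2-SVP to within 0.2 kcal/mol: on a next step of the class computed alike allow for that much. For this step the sum is 38.2 kcal/mol and the barrier at B3LYP-D3(BJ)/def2-SVP 39.8 kcal/mol: 1.6 kcal/mol apart, outside the allowance.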